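Start with me at the reactant end of the path, before any bond has started to change. Write the step out, labels and all: `CC(=O)O[CH2:1][CH2:3][O:7][CH:6]=[O:5]>>CC(=O)O[CH:1]=[CH2:3].[O:7]=[CH:6][OH:5]`. As drawn, from left to right, this step is an ester pyrolysis (syn elimination of an acid from a carboxylic or carbonic ester).

What do you have on the left? One molecule, `CC(=O)O[CH2:1][CH2:3][O:7][CH:6]=[O:5]`: a two-carbon chain, C1 joined to C3, with an oxygen on each carbon. Each of those oxygens belongs to an ester. The oxygen on C1 is the ester oxygen of an acetate group; O7 on C3 is the ester oxygen of a formate group, whose carbon is C6.

And what sits at the reacting atoms? C1 bears the acetate oxygen and two hydrogens, one of them H1. C3 bears O7 and two hydrogens of its own. C6 bears O7, O5 and one hydrogen, and its double bond goes to O5. So the carbon that gives up a hydrogen and the carbon that gives up its oxygen are neighbours, and the hydrogen goes to the carbonyl oxygen of the formate group.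

What must happen to reach the right side? H1 leaves C1: H1-C1 breaks. H1 arrives at O5: H1-O5 forms. C3 lets go of the formate oxygen: C3-O7 breaks. So two bonds break and one forms. Three further bonds change their order: C1-C3 rises to a double bond, O7-C6 rises to a double bond, and C6-O5 drops to a single bond.

Where does everything end up? C1 and C3 are the two alkene carbons of `[CH2:3]=[CH:1]OC(C)=O`, vinyl acetate. C3 is its methylene end, and C1 keeps the acetate oxygen and one hydrogen. The acetate group comes through intact as drawn. The other product, `[O:7]=[CH:6][OH:5]`, is formic acid: C6 with its hydrogen, O7 as the carbonyl oxygen, O5 as the hydroxyl oxygen holding H1. The two oxygens of the formate unit trade roles: O5 starts as the carbonyl oxygen and ends as the hydroxyl oxygen, and O7 starts as the ester oxygen and ends as the carbonyl oxygen.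

In the computed saddle point, the reacting atoms H1, C1, C3, O7, C6 and O5 form a ring of six atoms.

A bond's progress is the share made of its change in Wiberg bond order from end to end of the path; the energies, electronic, in the gas phase, at B3LYP-D3(BJ)/def2-SVP, count from the minimum at the reactant end of the path. The barrier comes to 50.8 kcal/mol, the reaction energy to +10.6 kcal/mol. The saddle point in numbers: H1-O5 1.28 Å (bond order 0.38), H1-C1 1.34 Å (bond order 0.44) and C3-O7 1.98 Å (bond order 0.38). At the saddle point the three forming and breaking bonds have come 53% of their way on the mean; its class, 54 steps computed alike, has a median of 53%, with eight of ten from 50% to 55%: this step lies inside that span. Of these steps the half with a reaction energy of +9.6 kcal/mol or under has its saddle points at a median of 52%, the other half at 54%: in this class the two halves do not part clearly; this step is of the more uphill half. Three classes, computed alike and ordered by their median reaction energies, each with that median and, behind it, the median of how far the bonds have come at its saddle points: a 1,3-dipolar cycloaddition of a nitrile imine to an alkyne, 149 steps: -107.9 kcal/mol, 15%; a transfer of two hydrogens from an amine borane to a carbonyl group, 97 steps: -15.3 kcal/mol, 38%; this step's class, 54 steps: +9.6 kcal/mol, 53%.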